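The bonds to be made and broken can be read from `Brc1ccc([NH2+:1][BH3-:8])cc1.C/[CH:4]=[N:3]/C>>Brc1ccc([NH:1][BH2:8])cc1.C[CH2:4][NH:3]C`: H1-N3 and H8-C4 form, while H1-N1 and B8-H8 break. As drawn, from left to right, this step is a transfer of two hydrogens from an amine borane to an imine. On the left, N1 of the amine borane bears a benzene ring with a bromine atom para to it, and also H1, a second hydrogen and B8. B8 bears H8 and two further hydrogens; the drawing places a formal positive charge on N1 and a formal negative charge on B8. In the imine, C4 bears a methyl group and a hydrogen, N3 bears a methyl group, and the two atoms share a double bond. H8 passes from B8 to C4, and H1 passes from N1 to N3. C4-N3 drops to a single bond. On the right, the boron-containing product has N1 bonded to the bromophenyl ring, one hydrogen and B8, and B8 bears two hydrogens; neither atom carries a formal charge. The other product is an ethyl methyl amine: C4 bears its methyl group, the former H8 and a second hydrogen, and N3 bears C4, a methyl group and H1. A reaction energy is the difference between the separate, relaxed molecules of the two sides; electronic energies in the gas phase are used throughout; only the level of the energy changes: the geometries are those of B3LYP-D3(BJ)/def2-SVP. The reaction energy of this step is -31.5 kcal/mol at M06-2X/def2-TZVP, -29.6 kcal/mol at ωB97M-V/def2-TZVP, a shift of +1.9 kcal/mol. Within the class, over 127 counted steps, the shift has its median at +1.2 kcal/mol; +0.8 kcal/mol to +1.6 kcal/mol holds eight of ten; this step, one of those counted, lies over that span. As to a further step of the class, add 1.2 kcal/mol to its reaction energy at M06-2X/def2-TZVP to estimate the one at ωB97M-V/def2-TZVP; the margin is 0.4 kcal/mol (how far the span above reaches from its median); such a margin covers the move from one level to the other and says nothing of the error left at the second. On this step: -31.5 kcal/mol plus 1.2 kcal/mol gives -30.3 kcal/mol; the value computed at ωB97M-V/def2-TZVP is -29.6 kcal/mol, 0.7 kcal/mol away, outside the margin.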